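`C[n:8]1[n:9][cH:7][n:2][n:6]1>>C[N-:8][N+:9]#[CH:7].[N:2]#[N:6]`

`c1cncc(-[n:8]2[n:9][cH:7][n:2][n:6]2)c1>>c1cncc([N-:8][N+:9]#[CH:7])c1.[N:2]#[N:6]`

Taken from left to right as drawn, the one reaction is a loss of dinitrogen from a 2-substituted tetrazole to a nitrile imine and so is the other.

Same in both: the left-hand side is one tetrazole ring, five atoms in the order N8, N9, C7, N2, N6, with N6 bonded back to N8 and one hydrogen on C7. Each right-hand side holds two separate molecules: dinitrogen, made of N2 and N6, and an open chain running C7, N9, N8. The bonds that break are C7-N2 and N8-N6, in both members alike. New on the right: C7-N9 is drawn as a triple bond, and so is N6-N2, where each was a ring bond of the tetrazole. The chain carries formal charges, plus on N9 and minus on N8.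

Now the one change. The methyl member has a methyl group on N8; the 3-pyridyl member has a 3-pyridyl group there, bonded through a ring carbon. On the left, that group sits on N8, an atom with a bond that breaks. On the right, it is still on N8, now the negatively charged end of the chain.

Neither the kind of energy nor the level changes: each number is an electronic reaction energy at B3LYP-D3(BJ)/def2-SVP; the four numbers rest on the structures optimised in the gas phase; both reaction energies are defined alike: the difference between the separate, relaxed molecules of the two sides, with the left-hand side subtracted; which member has the lower, that is the more negative, reaction energy is said only for differences above 1.0 kcal/mol.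

The methyl member's reaction energy in the gas phase amounts to 26.7 kcal/mol, the 3-pyridyl member's to 20.4 kcal/mol; the 3-pyridyl member's reaction energy is the lower of the two, by 6.3 kcal/mol.

In a conductor-like polarizable continuum model of toluene, 28.2 kcal/mol is computed as the reaction energy of the methyl member, 20.7 kcal/mol as that of the 3-pyridyl member: a difference of 7.5 kcal/mol, and the 3-pyridyl member lies lower.

Subtracting the methyl member's reaction energy from the 3-pyridyl member's gives the energy of a formal exchange: the 3-pyridyl member's reaction forwards, the methyl member's backwards.

From the gas phase to the conductor-like model of toluene, +1.5 kcal/mol is the shift of the methyl member's reaction energy and +0.3 kcal/mol that of the 3-pyridyl member's; that takes the difference from -6.3 kcal/mol to -7.5 kcal/mol: a change of 1.2 kcal/mol.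

The count for this class covers 46 pairs built from 46 reactions: the median shift of a reaction energy is 1.3 kcal/mol in size, the median change of a difference 0.3 kcal/mol; eight in ten differences change by 0.8 kcal/mol or less; ranking is possible in the gas phase for 29 pairs: in the conductor-like model of toluene the ranking comes out the same in 25, opposite in none, too close to call in 4; this pair is part of that count.

For one more pair from the class, take the difference as it stands in the gas phase and use that value in the conductor-like model of toluene: eight pairs out of ten stay within 0.8 kcal/mol; the ranking is kept in 25 of 29 ranked pairs; one reaction energy alone shifts by 1.3 kcal/mol in the median, at least double the 0.3 kcal/mol of a difference; whether the continuum model is right in itself, these counts do not say.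

In this pair the difference changes by 1.2 kcal/mol, outside the rule's 0.8 kcal/mol; in the gas phase as in the conductor-like model of toluene, the lower reaction energy belongs to the 3-pyridyl member.

How often such an estimate holds was counted on some computed cases of the class; for further cases it may hold less often.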